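The starting molecule is `C=COCC(C)(N)N`, written with labels as `C[C:8](N)([NH2:6])[CH2:5]O[CH:1]=[CH2:3]`. C8 bears a methyl group, an unlabelled amino group, the amino nitrogen N6 with its hydrogen H6, and the methylene carbon C5. C5 is joined through the ether oxygen to C1, and C1 is doubly bonded to the terminal carbon C3.

Which bonds have to change? The products are `[H]/[N:6]=[C:8](\C)N` and `[CH3:3][CH:1]1[CH2:5]O1`. H6-N6 breaks and C5-C8 breaks. C3-H6 forms and C1-C5 forms. C8-N6 rises to a double bond, and C1-C3 drops to a single bond. The oxygen already links C5 and C1, so the new carbon-carbon bond closes a three-membered ring. At the transition state the reacting atoms form a ring of six atoms.

What would one expect from the structures alone? The forecaster reasoned that the two nitrogen atoms on C8 would steady a positive charge gathering there as C5 leaves. It reasoned that C5 would then push into C1, and that C3 would call for the hydrogen only afterwards. The carbon-carbon cleavage was therefore expected to come ahead of the loss of H6 from N6. The forecaster pictured a path in two stages, with the heavy atoms expected to rearrange and the hydrogen expected to move after them. The forecaster judged that the transition state should lie midway, with C5-C8 expected to be partly cleaved and the hydrogen expected still on nitrogen. For the barrier the forecaster argued that cleaving a carbon-carbon bond, closing a small ring and moving a hydrogen from nitrogen to carbon in one event should be costly. It thought that the gain from the new carbon-nitrogen double bond would repay only part of that.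

Two conventions are needed for the walk along the path. For the energies, barriers are counted from the minimum at the reactant end of the path; unless something else is named they are given in electronic energy, in the gas phase, at B3LYP-D3(BJ)/def2-SVP. For the bonds, the charges are IAO charges and the bond orders are of Wiberg's kind, in the IAO basis.

Where do the four bonds stand in the opening part of the stretch? The pair to watch is the carbon-carbon bond at C8 against the bond from N6 to its hydrogen: at 27% of the stretch of the path in which the bonds change the electronic energy at B3LYP-D3(BJ)/def2-SVP in the gas phase is 50.4 kcal/mol above the minimum at the reactant end of the path, with C3-H6 at 2.06 Å (bond order 0.04), C1-C5 at 2.09 Å (0.09), H6-N6 at 1.03 Å (0.87), C5-C8 at 2.13 Å (0.65).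

Where does the top of the path lie? In the calculation the transition state comes at 61% of the stretch of the path in which the bonds change. On its position, the blind forecast that the transition state would be central holds: judged by how far the bond changes have come, the transition state is central.

How high is that top? The path's own level gives a barrier in electronic energy above the minimum at the reactant end of the path at B3LYP-D3(BJ)/def2-SVP in the gas phase that comes to 66.0 kcal/mol. A single-point energy on the same geometries yields a barrier in electronic energy above the minimum at the reactant end of the path at ωB97M-V/def2-TZVP//B3LYP-D3(BJ)/def2-SVP in the gas phase that comes to 72.7 kcal/mol. As to the height, the blind forecast of 48.0 kcal/mol for the barrier in electronic energy above the minimum at the reactant end of the path at B3LYP-D3(BJ)/def2-SVP in the gas phase lies 18.0 kcal/mol under the calculated value.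

What does the hydrogen do beyond the top? The place to look is H6 between N6 and C3: at 75% of the stretch of the path in which the bonds change the electronic energy at B3LYP-D3(BJ)/def2-SVP in the gas phase is 59.2 kcal/mol above the minimum at the reactant end of the path, with C3-H6 at 1.51 Å (bond order 0.44), C1-C5 at 1.65 Å (0.79), H6-N6 at 1.27 Å (0.47), C5-C8 at 2.44 Å (0.11).

How do the two bonds to H6 relate? The computed bond orders show that along the path H6-N6 and C3-H6 change together.

In what sequence do the two breaking bonds go? The blind forecast that C5-C8 would change before H6-N6 along the path holds: along the path C5-C8 changes before H6-N6.

And the shape of the path as a whole? Here the forecast that the path would run in two stages does not hold: the path runs in one stage.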